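In the reactant `C=[CH:2][CH:1](C)[C:9](=[O:7])[N:3](C)O`, C1 carries a methyl group, the vinyl carbon C2 and the carbonyl carbon C9. C9 is double-bonded to O7 and single-bonded to N3, and N3 bears a methyl group and a hydroxyl group. The products are `C[CH:1]=[C:9]=[O:7]`, in which C1, C9 and O7 stand in a cumulated chain, and `C=[CH:2][N:3](C)O`, in which the vinyl group sits on N3. Reading one side against the other gives the bond changes. The bond N3-C2 forms. The bond C1-C2 breaks, and N3-C9 breaks as well. The bond C1-C9 rises to a double bond. The vinyl group is thus handed from carbon to nitrogen while the amide carbon leaves with C1 and O7. At the saddle point C1, C2, N3 and C9 form a ring of four reacting atoms, with O7 attached to C9 outside that ring. The saddle point and the minima on both sides of it were optimised at B3LYP-D3(BJ)/def2-SVP; every other level enters as a single point on those structures. Two questions are open. How high is the barrier of a step that breaks two single bonds in a four-membered arrangement? By how much does that number differ when another level is applied to the same stationary points? The convention comes before the energies: unless something else is named, an energy here is an electronic energy at B3LYP-D3(BJ)/def2-SVP in the gas phase, and a barrier is counted from the minimum at the reactant end of the path. The climb to the saddle point comes out as a barrier of 79.3 kcal/mol in electronic energy above the minimum at the reactant end of the path at B3LYP-D3(BJ)/def2-SVP in the gas phase. Between the two ends of the path the calculation finds a 35.0 kcal/mol reaction energy in electronic energy between the minima at the two ends of the path at B3LYP-D3(BJ)/def2-SVP in the gas phase. Next in line is the Minnesota level with the triple-zeta basis, which yields a barrier of 79.6 kcal/mol in electronic energy above the minimum at the reactant end of the path at M06-2X/def2-TZVP//B3LYP-D3(BJ)/def2-SVP in the gas phase. The energy change of the step there is a 32.9 kcal/mol reaction energy in electronic energy between the minima at the two ends of the path at M06-2X/def2-TZVP//B3LYP-D3(BJ)/def2-SVP in the gas phase. As for the difference, in electronic energy in the gas phase, the change from B3LYP-D3(BJ)/def2-SVP to M06-2X/def2-TZVP//B3LYP-D3(BJ)/def2-SVP moves the barrier, counted from the minimum at the reactant end of the path, by 0.3 kcal/mol, which counts as about the same. The remaining level, range-separated and with the same triple-zeta basis, returns a barrier of 80.1 kcal/mol in electronic energy above the minimum at the reactant end of the path at ωB97M-V/def2-TZVP//B3LYP-D3(BJ)/def2-SVP in the gas phase. For the whole step it has a 33.9 kcal/mol reaction energy in electronic energy between the minima at the two ends of the path at ωB97M-V/def2-TZVP//B3LYP-D3(BJ)/def2-SVP in the gas phase. In electronic energy in the gas phase, the change from B3LYP-D3(BJ)/def2-SVP to ωB97M-V/def2-TZVP//B3LYP-D3(BJ)/def2-SVP moves the barrier, counted from the minimum at the reactant end of the path, by 0.7 kcal/mol, which counts as about the same.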